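`C[C:6](=[O:1])[N:8](C)[C:5](C)=O`

C5 and C6 are both carbonyl carbons, and each carries a methyl group. N8 bears a third methyl group and links the two acetyl groups, and O1 is the carbonyl oxygen on C6. The reaction as drawn is `C[C:6](=[O:1])[N:8](C)[C:5](C)=O>>C/[C:6]([O:1][C:5](C)=O)=[N:8]\C`. The C5-O1 bond forms and the N8-C5 bond breaks, while N8-C6 rises to a double bond and C6-O1 drops to a single bond. At the transition state the reacting atoms O1, C6, N8 and C5 form a ring of four atoms.

From the structures, the forecaster judged that O1 should be a weak nucleophile, mistakenly taking its lone pairs to be tied up in delocalization with N8, when it is N8's lone pair that is delocalized into the carbonyl groups. N8 should be a poor leaving group, unless it could gather electron density as the bond to C6 gained double-bond character. The forecaster reasoned that a ring of four atoms would force poor overlap. It expected an uphill step, since the product would give up the delocalization of the reactant. It concluded that these four factors would all add to the barrier. It reasoned that an uphill step should have a late transition state resembling the product. The forecaster expected O1 to add to C5 before N8-C5 would lengthen, because breaking a bond at N8 should become easy only once the carbonyl at C5 was disrupted. It concluded that the path would run in two stages, addition and then expulsion.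

For the path itself, unless something else is named, an energy here is an electronic energy at B3LYP-D3(BJ)/def2-SVP in the gas phase, and a barrier is counted from the minimum at the reactant end of the path. The bond orders are of Wiberg's kind, in the IAO basis. The atoms to look at are C5, O1 and N8: at 1% of the stretch of the path in which the bonds change the electronic energy at B3LYP-D3(BJ)/def2-SVP in the gas phase is 8.0 kcal/mol above the minimum at the reactant end of the path, with C5-O1 at 2.68 Å (bond order 0.01), N8-C5 at 1.45 Å (0.96).

Where does the transition state lie? The transition state lies at 63% of the stretch of the path in which the bonds change. The blind forecast that the transition state would be late does not hold: judged by how far the bond changes have come at the transition state, 55% on average (under 40% early, over 60% late), the transition state is central; the per cent of the stretch says where it lies on the way, which is another measure.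

Do C5-O1 and N8-C5 change one after the other? The blind forecast that C5-O1 would change before N8-C5 along the path does not hold: along the path N8-C5 and C5-O1 change together. N8-C5 reaches half of its change at 59% of the stretch of the path in which the bonds change, and C5-O1 reaches half of its change at 63% of that stretch. As for the form of the path, the blind forecast that the path would run in two stages does not hold: the path runs in one stage.

How high is the barrier? The calculation gives a barrier in electronic energy above the minimum at the reactant end of the path at ωB97M-V/def2-TZVP//B3LYP-D3(BJ)/def2-SVP in the gas phase that comes to 36.3 kcal/mol. Beside it stands a barrier in electronic energy above the minimum at the reactant end of the path at B3LYP-D3(BJ)/def2-SVP in the gas phase that comes to 37.5 kcal/mol. The blind forecast of 39.0 kcal/mol for the barrier in electronic energy above the minimum at the reactant end of the path at B3LYP-D3(BJ)/def2-SVP in the gas phase was 1.5 kcal/mol too high, which counts as a hit.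

Back to C5-O1 and N8-C5: at 100% of the stretch of the path in which the bonds change the electronic energy at B3LYP-D3(BJ)/def2-SVP in the gas phase is 22.5 kcal/mol above the minimum at the reactant end of the path, with C5-O1 at 1.41 Å (bond order 0.89), N8-C5 at 2.54 Å (0.02). Next comes a 20.8 kcal/mol reaction energy in electronic energy between the minima at the two ends of the path at B3LYP-D3(BJ)/def2-SVP in the gas phase.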